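`N#[C:7][NH:1][C:4](O)=[O:2]`

Look at the ring of four reacting atoms at the saddle point of this step, N1, C4, O2 and C7, and keep those four in view as you read the drawing: `N#[C:7][NH:1][C:4](O)=[O:2]>>[H]/[N:1]=[C:4](\O)[O:2][C:7]#N`. In this step a carbon-oxygen bond forms, a carbon-nitrogen bond breaks, a carbon-nitrogen single bond becomes a double bond and a carbon-oxygen double bond becomes a single bond; the steps of its class, steps that start from one molecule, taken from two public data sets and computed anew, all share this pattern of bonds between the same elements. Of a structure only the changing bonds, and which of them have an atom in common, decide on membership; 10 non-hydrogen atoms is the largest member's size.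

What do you have on the left? A single molecule, a carbamic acid whose nitrogen carries a cyano group. N1 bears one hydrogen and is bonded to two carbons, C4 and C7. C4 is the acid carbon: it bears a hydroxyl group and a double bond to O2. C7 is the cyano carbon, triple-bonded to its own nitrogen. Which atoms exchange partners? Look at C7 and O2, which stand unbonded on the left. C7-O2 forms, and N1-C7 breaks. What happens at C4? Its bonds to the other two atoms change their order: N1-C4 rises to a double bond, and C4-O2 drops to a single bond. And what is new on the right? You now have an isomer of the reactant in which N1 bears its hydrogen and a double bond to C4, while O2 links C4 to the cyano carbon.

The two barriers told here count from the minimum at the reactant end of the path; in this class one molecule passes through the saddle point; all at B3LYP-D3(BJ)/def2-SVP in the gas phase, the geometries and harmonic frequencies too. At absolute zero the vibrations still hold energy, the zero-point energy; its change up to the saddle point corrects the electronic barrier. With zero-point energy the barrier of this step reads 66.3 kcal/mol, in electronic energy 67.7 kcal/mol: they differ by the correction, -1.4 kcal/mol. Four in five of 111 counted steps of the class show a correction from -2.8 kcal/mol to -1.6 kcal/mol, median -2.5 kcal/mol; this step's correction lies over that range. With only the electronic barrier of a further step in hand: take off 2.5 kcal/mol, keep 0.9 kcal/mol as margin; at least four of five counted steps lay inside. 67.7 kcal/mol less 2.5 kcal/mol leaves 65.2 kcal/mol; computed: 66.3 kcal/mol; the gap, 1.1 kcal/mol, lies outside the margin.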